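The question is how far apart two calculations on one set of geometries place the barrier of the step below, and what allowance that gives for a next step of its class. The step is `CC(=O)[C:7]#[N+:9][S-:3].c1coc([CH:8]=[O:6])n1>>CC(=O)[C:7]1=[N:9][S:3][O:6][C@@H:8]1c1ncco1`. An acetyl group sits on C7, and C8 carries one hydrogen and an oxazole ring, joined through the ring carbon between the ring oxygen and the ring nitrogen. The step drawn here, read from left to right, is a 1,3-dipolar cycloaddition of a nitrile sulfide to a carbonyl group. This way round is one of two ways in which these two partners could add; calculation alone does not settle which way such partners take in an experiment. In the nitrile sulfide `CC(=O)[C:7]#[N+:9][S-:3]`, C7 is triply bonded to N9, and N9 is bonded to S3; N9 bears a positive formal charge and S3 a negative one. In the aldehyde `[O:6]=[CH:8]c1ncco1`, C8 is doubly bonded to O6. Two bonds form, C7-C8 and S3-O6. C8-O6 drops to a single bond, and C7-N9 is a double bond in the product. The product `CC(=O)[C:7]1=[N:9][S:3][O:6][C@@H:8]1c1ncco1` contains a new five-membered ring of two carbons, a nitrogen, a sulfur and an oxygen, and it carries no formal charges. C8 is now a stereocentre. Gas phase, electronic energies, barriers from the separated molecules; the geometries come from B3LYP-D3(BJ)/def2-SVP. 10.5 kcal/mol at B3LYP-D3(BJ)/def2-SVP, 13.0 kcal/mol at ωB97M-V/def2-TZVP: this step's barrier moves by +2.5 kcal/mol between the two. The moves of 52 steps computed alike in its class have the median +3.0 kcal/mol; eight of ten are found in the span from +2.0 kcal/mol to +4.0 kcal/mol: this step lies inside that span. Take the barrier at B3LYP-D3(BJ)/def2-SVP of a next step computed alike and add the median of its class; the barrier at ωB97M-V/def2-TZVP should lie within 1.0 kcal/mol of that: in the class itself that held for eight of ten or more of the steps. With nothing added this step's barriers at B3LYP-D3(BJ)/def2-SVP and at ωB97M-V/def2-TZVP lie 2.5 kcal/mol apart; with the median added the sum reads 13.5 kcal/mol and misses by 0.5 kcal/mol: within the allowance. The 52 steps counted do not include this step.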